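Three bonds have to be made or broken in `C1C[C:9](=[O+:2][O-:7])C1.COCC[OH:1]>>COCC[O:1][C:9]1([O:2][OH:7])CCC1`: C9-O1 forms, O7-H1 forms and O1-H1 breaks. Meanwhile C9-O2, drawn double on the left, drops to a single bond. The step drawn here, read from left to right, is an addition of the O-H bond of a single water or alcohol molecule across a carbonyl oxide, computed in the gas phase. Partner A is `[O-:7][O+:2]=[C:9]1CCC1`, which bears O2, O7 and C9, and partner B is `COCC[OH:1]`, which bears O1 and H1.

What stands around the reacting atoms? Partner A carries a four-membered carbon ring. C9 is a member of that ring and is doubly bonded to O2, which bears the formal positive charge, while O7 bears the formal negative charge. In partner B, O1 carries H1 and a two-carbon chain whose other end bears a methoxy group. In the product, C9 holds both O1 and O2, and the former H1 sits on O7. Two questions are open from the drawing: does one event carry all of this, and how do the bonds to H1 behave on the way?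

The first question has a plain answer: the path has a single stage.

What does the saddle point look like? The three bonds in play measure 2.02 Å for C9-O1 and 1.42 Å for O7-H1 and 1.09 Å for O1-H1 at the transition state. As yardsticks there are an O1-H1 distance of 0.99 Å at the reactant end of the path, a C9-O1 distance of 1.40 Å at the product end of the path and an O7-H1 distance of 0.98 Å.

How far has the change gone by then? Here by bond order is meant the Wiberg bond order in the IAO basis, by charge the IAO charge, at B3LYP-D3(BJ)/def2-SVP. On average the three forming and breaking bonds stand at 26% of their change in bond order at the transition state, and the saddle point is early. The drawn double bond stands at a C9-O2 bond order of 1.37 at the transition state.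

Now the hydrogen, which passes from O1 to O7. Along the path O7-H1 and O1-H1 change together, and at the transition state, O7-H1 and O1-H1 are about equally far along.

Which partner gives electrons? Energies enter from here on, and unless something else is named, an energy here is an electronic energy at ωB97M-V/def2-TZVP on geometries from B3LYP-D3(BJ)/def2-SVP in the gas phase and a barrier is counted from the separated molecules. The gap from the HOMO of partner B to the LUMO of partner A at B3LYP-D3(BJ)/def2-SVP, 4.9 eV, is smaller than the gap from the HOMO of partner A to the LUMO of partner B at B3LYP-D3(BJ)/def2-SVP, 7.2 eV. In the charges, partner B has given up 0.04 e of charge at the transition state.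

What does it cost to bend each partner into its shape at the saddle point? The electronic distortion energy of partner A at B3LYP-D3(BJ)/def2-SVP in the gas phase, 12.8 kcal/mol, is larger than that of partner B, 11.7 kcal/mol. Against these costs stands an electronic interaction energy of -32.9 kcal/mol between the two distorted partners at the transition state at B3LYP-D3(BJ)/def2-SVP in the gas phase.

How high is the barrier? The calculation gives a 5.6 kcal/mol barrier at ωB97M-V/def2-TZVP//B3LYP-D3(BJ)/def2-SVP in the gas phase, in electronic energy, above the complex of the two partners. Beside it stands a -4.5 kcal/mol barrier at ωB97M-V/def2-TZVP//B3LYP-D3(BJ)/def2-SVP in the gas phase, in electronic energy, above the separated molecules. The minus sign means that the saddle point lies below the separated molecules, which first bind to a complex 10.1 kcal/mol below them.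

Where does the step end? At its close stands a -52.8 kcal/mol reaction energy at ωB97M-V/def2-TZVP//B3LYP-D3(BJ)/def2-SVP in the gas phase, in electronic energy, between the separate, relaxed molecules of the two sides.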